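`C[SiH2:7][CH2:3]/[CH:8]=[CH:5]/c1ccccn1`

Read from left to right, the reactant has a silicon atom, Si7, that carries a methyl group and two hydrogens and is bonded to the methylene carbon C3. C3 is joined to C8, C8 is joined by a double bond to C5, and C5 bears a pyridine ring through the ring carbon next to nitrogen. The reaction as drawn is `C[SiH2:7][CH2:3]/[CH:8]=[CH:5]/c1ccccn1>>C[SiH2:7][C@H:5](c1ccccn1)[CH:8]=[CH2:3]`. As drawn, from left to right, this step is a 1,3-silyl shift of an allylsilane. In the product, Si7 is bonded to C5, the carbon that bears the pyridine ring, and C3 has become the terminal methylene of a vinyl group. The Si7-C5 bond forms and the Si7-C3 bond breaks. The C3-C8 bond rises to a double bond, and the C8-C5 bond drops to a single bond. Silicon thus moves across a unit of three carbons. How high is the barrier of this shift? From which point is that height counted, and how far does the number move when the same structures are taken to another level of theory? A convention comes in at this point. Barriers are counted from the reactant at its lowest located minimum; unless something else is named they are given in electronic energy, in the gas phase, at ωB97M-V/def2-TZVP//B3LYP-D3(BJ)/def2-SVP. The calculation gives the saddle point a 43.7 kcal/mol barrier above the reactant at its lowest located minimum, in electronic energy at ωB97M-V/def2-TZVP//B3LYP-D3(BJ)/def2-SVP in the gas phase. One molecule reacts here, and there are no separated partners to count from. The path itself ends, on its reactant side, in a minimum, and that minimum is a starting point of its own. The same saddle point also carries a 43.3 kcal/mol barrier above the minimum at the reactant end of the path, in electronic energy at ωB97M-V/def2-TZVP//B3LYP-D3(BJ)/def2-SVP in the gas phase. The next question concerns the level of theory, with the structures held in place and their electronic energies evaluated anew. With the saddle point and the minima on both sides kept as optimised at B3LYP-D3(BJ)/def2-SVP, the barrier in electronic energy above the reactant at its lowest located minimum in the gas phase comes to 44.3 kcal/mol at B3LYP-D3(BJ)/def2-SVP, 46.6 kcal/mol at B3LYP/6-31G(d), 42.9 kcal/mol at M06-2X/6-311+G(d,p), 46.3 kcal/mol at ωB97X-D/6-311+G(d,p) and 43.7 kcal/mol at ωB97M-V/def2-TZVP. Three of these values can be set against the level at which the geometries were optimised. Going from B3LYP-D3(BJ)/def2-SVP to B3LYP/6-31G(d)//B3LYP-D3(BJ)/def2-SVP, in electronic energy in the gas phase, raises the barrier, counted from the reactant at its lowest located minimum, by 2.3 kcal/mol. In the same comparison, going from B3LYP-D3(BJ)/def2-SVP to M06-2X/6-311+G(d,p)//B3LYP-D3(BJ)/def2-SVP, in electronic energy in the gas phase, lowers the barrier, counted from the reactant at its lowest located minimum, by 1.4 kcal/mol. Likewise, going from B3LYP-D3(BJ)/def2-SVP to ωB97X-D/6-311+G(d,p)//B3LYP-D3(BJ)/def2-SVP, in electronic energy in the gas phase, raises the barrier, counted from the reactant at its lowest located minimum, by 2.0 kcal/mol. Where, then, does the step lead? The step ends with a 2.9 kcal/mol reaction energy between the minima at the two ends of the path, in electronic energy at ωB97M-V/def2-TZVP//B3LYP-D3(BJ)/def2-SVP in the gas phase. The same path shows a 4.3 kcal/mol reaction energy between the minima at the two ends of the path, in electronic energy at B3LYP-D3(BJ)/def2-SVP in the gas phase.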